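`C[C:2](F)=[C:4]=O.COC(=O)OC[CH:7]=[O:8]`

C2 of the ketene `C[C:2](F)=[C:4]=O` carries a methyl group and a fluorine, and it is doubly bonded to C4, which is doubly bonded in turn to its own oxygen. The other reactant, `COC(=O)OC[CH:7]=[O:8]`, is an aldehyde: C7 is doubly bonded to O8 and carries one hydrogen and a methylene. That methylene is tied through an oxygen to a methyl carbonate group. The methyl and the fluorine sit directly on a reacting carbon, and the carbonate stands one carbon away from C7.

Now the bond changes. C2-C7 forms and C4-O8 forms, while C2-C4 drops to a single bond and C7-O8 drops to a single bond. The product `COC(=O)OC[C@@H:7]1[O:8][C:4](=O)[C@:2]1(C)F` holds a four-membered lactone ring with a carbonyl group in it. As drawn, C2 and C7 are both stereocentres.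

The saddle point and the minima on both sides were optimised at B3LYP-D3(BJ)/def2-SVP, and every other level in these notes is a single point on those geometries. Two questions for later me: how high is this saddle point above the two separated molecules, and how far does that number differ from level to level?

What follows is electronic energy at B3LYP-D3(BJ)/def2-SVP in the gas phase wherever nothing else is named, with each barrier counted from the separated molecules.

Shifts come before barriers. Two of the other levels differ from the geometry's own level in the basis set alone, so take those to start with. Set against B3LYP-D3(BJ)/def2-SVP, B3LYP-D3(BJ)/6-31G(d)//B3LYP-D3(BJ)/def2-SVP lowers the barrier, counted from the separated molecules, by 1.2 kcal/mol, both in electronic energy in the gas phase. Set against B3LYP-D3(BJ)/def2-SVP, B3LYP-D3(BJ)/def2-TZVP//B3LYP-D3(BJ)/def2-SVP raises the barrier, counted from the separated molecules, by 4.3 kcal/mol, both in electronic energy in the gas phase.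

The next level keeps that last basis set and changes the front part of the name. Set against B3LYP-D3(BJ)/def2-SVP, PBE0-D3(BJ)/def2-TZVP//B3LYP-D3(BJ)/def2-SVP raises the barrier, counted from the separated molecules, by 1.3 kcal/mol, both in electronic energy in the gas phase.

The remaining two share a third front name, each with its own basis set. Set against B3LYP-D3(BJ)/def2-SVP, ωB97X-D/6-311+G(d,p)//B3LYP-D3(BJ)/def2-SVP raises the barrier, counted from the separated molecules, by 7.5 kcal/mol, both in electronic energy in the gas phase. Set against B3LYP-D3(BJ)/def2-SVP, ωB97X-D/def2-TZVP//B3LYP-D3(BJ)/def2-SVP raises the barrier, counted from the separated molecules, by 7.8 kcal/mol, both in electronic energy in the gas phase.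

Now the barriers themselves, in the same order of levels, with the geometry's own level at the head of the list. The barrier in electronic energy above the separated molecules in the gas phase, always with the saddle point and the minima on both sides as optimised at B3LYP-D3(BJ)/def2-SVP, comes to 12.7 kcal/mol at B3LYP-D3(BJ)/def2-SVP, 11.6 kcal/mol at B3LYP-D3(BJ)/6-31G(d), 17.0 kcal/mol at B3LYP-D3(BJ)/def2-TZVP, 14.0 kcal/mol at PBE0-D3(BJ)/def2-TZVP, 20.3 kcal/mol at ωB97X-D/6-311+G(d,p) and 20.6 kcal/mol at ωB97X-D/def2-TZVP.

That leaves the other end of the step: how far does the reaction energy differ across the same six levels? Same order again. The calculation starts from a -46.7 kcal/mol reaction energy in electronic energy between the separate, relaxed molecules of the two sides at B3LYP-D3(BJ)/def2-SVP in the gas phase. Next in the list stands a -47.6 kcal/mol reaction energy in electronic energy between the separate, relaxed molecules of the two sides at B3LYP-D3(BJ)/6-31G(d)//B3LYP-D3(BJ)/def2-SVP in the gas phase. Then comes a -39.6 kcal/mol reaction energy in electronic energy between the separate, relaxed molecules of the two sides at B3LYP-D3(BJ)/def2-TZVP//B3LYP-D3(BJ)/def2-SVP in the gas phase. The fourth entry is a -48.9 kcal/mol reaction energy in electronic energy between the separate, relaxed molecules of the two sides at PBE0-D3(BJ)/def2-TZVP//B3LYP-D3(BJ)/def2-SVP in the gas phase. The list closes with a -46.2 kcal/mol reaction energy in electronic energy between the separate, relaxed molecules of the two sides at ωB97X-D/6-311+G(d,p)//B3LYP-D3(BJ)/def2-SVP in the gas phase and a -45.4 kcal/mol reaction energy in electronic energy between the separate, relaxed molecules of the two sides at ωB97X-D/def2-TZVP//B3LYP-D3(BJ)/def2-SVP in the gas phase.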